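`C[Si](C)(C)[N:5]=[N+:2]=[N-:8].c1cc(C[C:7]#[CH:6])co1`

Notes to self, one saddle point, several levels. Five atoms make up the ring at the saddle point, N5, N2, N8, C7 and C6, and they come from the two molecules of `C[Si](C)(C)[N:5]=[N+:2]=[N-:8].c1cc(C[C:7]#[CH:6])co1>>C[Si](C)(C)[n:5]1[n:2][n:8][c:7](Cc2ccoc2)[cH:6]1`. The azide brings N5, N2 and N8, with N2 in the middle of the chain and the trimethylsilyl group on N5. The alkyne brings C6, its terminal carbon, which still carries its hydrogen, and C7, which carries the methylene link to the furan ring. Two bonds form: N5-C6 and N8-C7. The step drawn here, read from left to right, is a 1,3-dipolar cycloaddition of an azide to an alkyne.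

The saddle point and the minima on both sides were optimised at B3LYP-D3(BJ)/def2-SVP, and every other level in these notes is a single point on those geometries. So the open questions are plain. How high is the barrier at each level? What is the reaction energy at each level? How far does each barrier differ from the one at the geometry's own level?

Unless something else is named, an energy here is an electronic energy at B3LYP-D3(BJ)/def2-SVP in the gas phase and a barrier is counted from the separated molecules. For the climb to the saddle point, the calculation gives a 16.4 kcal/mol barrier at B3LYP-D3(BJ)/def2-SVP in the gas phase, in electronic energy, above the separated molecules. Across the whole step it has a reaction energy of -68.9 kcal/mol at B3LYP-D3(BJ)/def2-SVP in the gas phase, in electronic energy, between the separate, relaxed molecules of the two sides.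

Start with a change of basis set alone, which brings in B3LYP-D3(BJ)/6-31G(d). This single point gives a 15.1 kcal/mol barrier at B3LYP-D3(BJ)/6-31G(d)//B3LYP-D3(BJ)/def2-SVP in the gas phase, in electronic energy, above the separated molecules. For the two sides of the step it has a reaction energy of -70.7 kcal/mol at B3LYP-D3(BJ)/6-31G(d)//B3LYP-D3(BJ)/def2-SVP in the gas phase, in electronic energy, between the separate, relaxed molecules of the two sides. From B3LYP-D3(BJ)/def2-SVP to B3LYP-D3(BJ)/6-31G(d)//B3LYP-D3(BJ)/def2-SVP the barrier, counted from the separated molecules, falls by 1.3 kcal/mol; both barriers are in electronic energy in the gas phase.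

Next comes B3LYP/def2-SVP, which keeps the basis set of the geometry's own level. What does the climb come to there? The answer is a 22.3 kcal/mol barrier at B3LYP/def2-SVP//B3LYP-D3(BJ)/def2-SVP in the gas phase, in electronic energy, above the separated molecules. The two sides of the step stand at a reaction energy of -62.0 kcal/mol at B3LYP/def2-SVP//B3LYP-D3(BJ)/def2-SVP in the gas phase, in electronic energy, between the separate, relaxed molecules of the two sides. From B3LYP-D3(BJ)/def2-SVP to B3LYP/def2-SVP//B3LYP-D3(BJ)/def2-SVP the barrier, counted from the separated molecules, rises by 5.9 kcal/mol; both barriers are in electronic energy in the gas phase.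

Then M06-2X/6-31G(d), still on the same structures. This single point gives a 19.7 kcal/mol barrier at M06-2X/6-31G(d)//B3LYP-D3(BJ)/def2-SVP in the gas phase, in electronic energy, above the separated molecules. Its value for the whole step is a reaction energy of -74.5 kcal/mol at M06-2X/6-31G(d)//B3LYP-D3(BJ)/def2-SVP in the gas phase, in electronic energy, between the separate, relaxed molecules of the two sides. From B3LYP-D3(BJ)/def2-SVP to M06-2X/6-31G(d)//B3LYP-D3(BJ)/def2-SVP the barrier, counted from the separated molecules, rises by 3.3 kcal/mol; both barriers are in electronic energy in the gas phase. A further single point gives a 24.4 kcal/mol barrier at M06-2X/def2-TZVP//B3LYP-D3(BJ)/def2-SVP in the gas phase, in electronic energy, above the separated molecules. For the whole step it has a reaction energy of -65.3 kcal/mol at M06-2X/def2-TZVP//B3LYP-D3(BJ)/def2-SVP in the gas phase, in electronic energy, between the separate, relaxed molecules of the two sides. From B3LYP-D3(BJ)/def2-SVP to M06-2X/def2-TZVP//B3LYP-D3(BJ)/def2-SVP the barrier, counted from the separated molecules, rises by 8.0 kcal/mol; both barriers are in electronic energy in the gas phase.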